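Which groups sit next to the reacting atoms in `O=C[C@@H]1[C@@H](C(F)(F)F)[C@H:7]2[CH:4]=[N:3][C@@H:2]1[N:8]=[N:5]2>>O=C[C@@H]1[C@@H](C(F)(F)F)[CH:7]=[CH:4][N:3]=[CH:2]1.[N:5]#[N:8]`? You can read it straight off the drawing: C7 and C2 each carry one hydrogen, the ring carbon beside C7 bears the trifluoromethyl group, and the ring carbon beside C2 bears the formyl group.

The step drawn here, read from left to right, is a retro-Diels-Alder loss of dinitrogen from the bridged adduct of an azine and an alkene or allene.

What is the reactant, `O=C[C@H]1[C@@H:2]2[N:3]=[CH:4][C@@H:7]([N:5]=[N:8]2)[C@@H]1C(F)(F)F`, as a molecule? It is a bicycle with two bridgehead carbons, C7 and C2, linked by three bridges of two atoms each. You have the pair of ring carbons with those two groups, then C4 and N3 joined by a double bond, then N5 and N8 joined by a double bond.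

Which bonds break? Two do: C7-N5 and N8-C2. The N5-N8 bridge is lost as dinitrogen, `[N:5]#[N:8]`, and N5-N8 rises from a double bond to a triple bond.

And what is new in `O=C[C@H]1[CH:2]=[N:3][CH:4]=[CH:7][C@@H]1C(F)(F)F`? It has a single six-membered ring. C7-C4 rises to a double bond, C2-N3 rises to a double bond, and N3-C4 drops to a single bond. C7 now bears its hydrogen and a double bond to C4, and C2 bears its hydrogen and a double bond to N3.

Both barriers count from the reactant at its lowest located minimum, at B3LYP-D3(BJ)/def2-SVP in the gas phase, with geometries and harmonic frequencies of that level; in this class one molecule passes through the saddle point.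

Vibrations keep half a quantum each even at absolute zero: the zero-point energy; its change on the way to the saddle point goes into the barrier.

In electronic energy the barrier is 7.3 kcal/mol, with zero-point energy 5.4 kcal/mol: this step's correction comes to -1.9 kcal/mol.

The corrections of 562 counted steps of the class have a median of -1.9 kcal/mol; four fifths lie from -2.0 kcal/mol to -1.7 kcal/mol; the step told here lies inside that range.

An estimate for a further step of the class: its electronic barrier with 1.9 kcal/mol taken off, give or take 0.2 kcal/mol; at least four counted steps in five bear that out.

Here: 7.3 kcal/mol less 1.9 kcal/mol leaves 5.4 kcal/mol, against 5.4 kcal/mol computed: 0.0 kcal/mol apart, inside the margin.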